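`[H]/N=[C:9](/C)[N:8](C)C.N[N:4]=[CH2:1]`

How high is the barrier of this step, and how far does the number differ from one level of theory to another?

Start with the ring of four reacting atoms at the saddle point: N8, C9, N4 and C1. They belong to this reaction: `[H]/N=[C:9](/C)[N:8](C)C.N[N:4]=[CH2:1]>>[H]/N=[C:9](/C)[N:4](N)[CH2:1][N:8](C)C`. Two molecules stand on the left. One has C9 carrying a methyl group, a doubly bonded nitrogen with its hydrogen, and a single bond to N8, which bears two methyl groups. The other has N4 carrying an amino group and a double bond to the methylene carbon C1. One molecule stands on the right, where N4 is bonded to C9, to C1 and to its amino group, and C1 links N4 to N8. Reading across the arrow, two bonds form, N8-C1 and C9-N4. N8-C9 breaks, and C1-N4 drops to a single bond.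

The saddle point and the minima on both sides were optimised at B3LYP-D3(BJ)/def2-SVP. Every other level here is a single point on those geometries. How high is the saddle point at the geometry's own level, what does the dispersion term contribute, and what do other levels give? Barriers are counted from the separated molecules; unless something else is named they are given in electronic energy, in the gas phase, at B3LYP-D3(BJ)/def2-SVP. For this ring of four atoms, the calculation arrives at a 45.7 kcal/mol barrier in electronic energy above the separated molecules at B3LYP-D3(BJ)/def2-SVP in the gas phase.

Now leave the dispersion term off. A single point then gives a 54.7 kcal/mol barrier in electronic energy above the separated molecules at B3LYP/def2-SVP//B3LYP-D3(BJ)/def2-SVP in the gas phase. At B3LYP-D3(BJ)/def2-SVP, in electronic energy, the D3(BJ) dispersion term lowers the barrier, counted from the separated molecules, by 9.0 kcal/mol.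

Two further levels share a basis set of their own, different from the one used so far. What do they give for this saddle point? The first of them yields a 44.7 kcal/mol barrier in electronic energy above the separated molecules at M06-2X/def2-TZVP//B3LYP-D3(BJ)/def2-SVP in the gas phase. The second yields a 44.8 kcal/mol barrier in electronic energy above the separated molecules at ωB97M-V/def2-TZVP//B3LYP-D3(BJ)/def2-SVP in the gas phase. How far does that second value lie from the geometry's own level? In electronic energy in the gas phase, the change from B3LYP-D3(BJ)/def2-SVP to ωB97M-V/def2-TZVP//B3LYP-D3(BJ)/def2-SVP moves the barrier, counted from the separated molecules, by 0.9 kcal/mol, which counts as about the same.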